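The question: which bonds change in the step `C/[CH:5]=[CH:8]/[CH2:4][SiH2:2]C1CC1>>C[C@H:5]([CH:8]=[CH2:4])[SiH2:2]C1CC1`, and what barrier does it carry?

Si2 carries two hydrogens, a cyclopropyl group and the methylene carbon C4. C4 is joined to C8, which bears one hydrogen and is double-bonded to C5. C5 bears one hydrogen and a methyl group, and it has no bond to silicon in the reactant. The double bond between C8 and C5 is drawn trans, with the methyl group on C5 and the methylene carbon C4 on C8 at opposite ends of the drawn alkene. As drawn, from left to right, this step is a 1,3-silyl shift of an allylsilane.

The reacting atoms are Si2 and the three-carbon chain C4, C8 and C5. Si2-C5 forms, joining silicon to the carbon that bears the methyl group. Si2-C4 breaks, and silicon is lost from the methylene carbon. C4-C8 rises to a double bond. C8-C5 drops to a single bond. The two hydrogens on Si2 and the cyclopropyl group stay on silicon, and the three-membered ring has no bond among those that change. No hydrogen passes from one atom to another, and the methyl group stays on C5.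

The product `[CH2:4]=[CH:8][C@@H:5](C)[SiH2:2]C1CC1` has a terminal alkene in place of the internal one, with C4 now the methylene end of a vinyl group. C5 now bears silicon, that vinyl group, a methyl group and a hydrogen: four different groups, making it a stereocentre, drawn here with one configuration.

Geometries from B3LYP-D3(BJ)/def2-SVP; on them electronic energies in the gas phase, barriers from the reactant at its lowest located minimum. This step's barrier is 48.1 kcal/mol at B3LYP-D3(BJ)/def2-SVP and 45.5 kcal/mol at ωB97M-V/def2-TZVP: it moves by -2.6 kcal/mol. In its class, 135 steps computed alike, the same change comes to -1.4 kcal/mol in the median and to between -2.7 kcal/mol and 0.0 kcal/mol in eight of ten: this step lies inside that span. Add the class's median to a barrier at B3LYP-D3(BJ)/def2-SVP: in eight of ten or more of these steps the sum lay within 1.4 kcal/mol of the barrier at ωB97M-V/def2-TZVP; on a next step of the class allow for as much. This step's own sum, 46.7 kcal/mol, misses its barrier at ωB97M-V/def2-TZVP by 1.2 kcal/mol: within the allowance; with nothing added the two barriers lie 2.6 kcal/mol apart; this step is itself among the 135 steps counted.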